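`CC(C)(C)/[C:7](=[N:6]\C)[N:1]=[N+:8]=[N-:3]`

Start with what sits around the reacting atoms. C7 carries a tert-butyl group and is doubly bonded to N6, which carries a methyl group. The same carbon also holds the azide chain through N1, which runs on to N8 in the middle and N3 at the end. The step as drawn is `CC(C)(C)/[C:7](=[N:6]\C)[N:1]=[N+:8]=[N-:3]>>CC(C)(C)[c:7]1[n:6](C)[n:3][n:8][n:1]1`. The step drawn here, read from left to right, is an azide-tetrazole ring closure.

N6 and N3 are the two atoms that have to meet, and the new bond is N6-N3. The product is a five-membered ring of one carbon and four nitrogens, with the tert-butyl group on its carbon and the methyl group on a ring nitrogen.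

A chemist looking only at that drawing would expect the lone pair on N6 to swing toward N3. The forecaster reasoned that the main cost would be bending the azide chain so that N3 could reach N6. The forecaster thought the tert-butyl group would push the two arms into the arrangement the closure needs. It reasoned that the methyl group would make N6 a better nucleophile. The forecaster reasoned that the closure would release energy as the azide gave up its cumulene character and the aromatic ring formed. It also judged that a ring so rich in nitrogen would release less energy than a triazole or pyrazole.

Time to put numbers on this. Energies are given in electronic energy at ωB97M-V/def2-TZVP//B3LYP-D3(BJ)/def2-SVP in the gas phase, unless something else is named, and a barrier is counted from the reactant at its lowest located minimum. For this closure the calculation finds a 12.3 kcal/mol barrier in electronic energy above the reactant at its lowest located minimum at ωB97M-V/def2-TZVP//B3LYP-D3(BJ)/def2-SVP in the gas phase. On the height of the climb, the blind forecast of 22.0 kcal/mol for the barrier in electronic energy above the reactant at its lowest located minimum at ωB97M-V/def2-TZVP//B3LYP-D3(BJ)/def2-SVP in the gas phase lies 9.7 kcal/mol over the calculated value.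

The minimum at the reactant end of the path is a starting point of its own, and counting from there gives a 12.2 kcal/mol barrier in electronic energy above the minimum at the reactant end of the path at ωB97M-V/def2-TZVP//B3LYP-D3(BJ)/def2-SVP in the gas phase.

Now the method gets swapped while the structures stay put. With the saddle point and the minima on both sides kept as optimised at B3LYP-D3(BJ)/def2-SVP, the barrier in electronic energy above the reactant at its lowest located minimum in the gas phase comes to 11.7 kcal/mol at B3LYP-D3(BJ)/def2-SVP, 10.7 kcal/mol at B3LYP/6-31G(d), 13.5 kcal/mol at ωB97X-D/def2-TZVP and 12.3 kcal/mol at ωB97M-V/def2-TZVP. Two of those figures can be set beside the method that supplied the geometries. Set against B3LYP-D3(BJ)/def2-SVP, B3LYP/6-31G(d)//B3LYP-D3(BJ)/def2-SVP moves the barrier, counted from the reactant at its lowest located minimum, by 1.0 kcal/mol, which counts as about the same, both in electronic energy in the gas phase. On the second of them, set against B3LYP-D3(BJ)/def2-SVP, ωB97X-D/def2-TZVP//B3LYP-D3(BJ)/def2-SVP raises the barrier, counted from the reactant at its lowest located minimum, by 1.8 kcal/mol, both in electronic energy in the gas phase.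

That leaves the place where the step leads. The path ends with a reaction energy of -26.9 kcal/mol in electronic energy between the minima at the two ends of the path at ωB97M-V/def2-TZVP//B3LYP-D3(BJ)/def2-SVP in the gas phase. The same path also shows a reaction energy of -20.3 kcal/mol in electronic energy between the minima at the two ends of the path at B3LYP-D3(BJ)/def2-SVP in the gas phase. The two molecules on their own give a reaction energy of -26.8 kcal/mol in electronic energy between the separate, relaxed molecules of the two sides at ωB97M-V/def2-TZVP//B3LYP-D3(BJ)/def2-SVP in the gas phase. The blind forecast of -14.0 kcal/mol for the reaction energy in electronic energy between the separate, relaxed molecules of the two sides at ωB97M-V/def2-TZVP//B3LYP-D3(BJ)/def2-SVP in the gas phase lies 12.8 kcal/mol over the calculated value.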